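`[CH:8]#[N+:4][O-:9].c1coc([CH:5]=[O:3])n1>>c1coc([C@H:5]2[O:9][N:4]=[CH:8][O:3]2)n1`

`Cl[C:8]#[N+:4][O-:9].c1coc([CH:5]=[O:3])n1>>Cl[C:8]1=[N:4][O:9][C@H:5](c2ncco2)[O:3]1`

Each of the two reactions drawn here, read from left to right, is a 1,3-dipolar cycloaddition of a nitrile oxide to a carbonyl group.

One change separates the two structures: C8 carries a hydrogen atom in the hydrogen member and a chlorine atom in the chloro member. That group sits directly on a reacting atom: C8 gains a bond. The rest of the drawing is shared.

In each member one partner is the nitrile oxide, a chain of C8, N4 and O9, with a triple bond between C8 and N4, a formal positive charge on N4 and a formal negative charge on O9. The other partner is the same aldehyde in both: C5 is the carbonyl carbon, O3 its oxygen, and C5 is attached to the oxazole ring at the carbon between the ring nitrogen and the ring oxygen.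

Two bonds form: C8-O3 and O9-C5. C8-N4 goes from triple to double as drawn, and O3-C5 drops to a single bond. Nothing is drawn as breaking outright, and the oxazole ring stays as it is.

Each product is a neutral five-membered ring running C8, N4, O9, C5, O3. C8 still bears its hydrogen or chlorine atom, and C5 bears the oxazole ring and one hydrogen atom.

The numbers compared are barriers at B3LYP-D3(BJ)/def2-SVP in the gas phase; a gap is called only where it is larger than 1.0 kcal/mol; the two barriers have the same kind of zero: the separated molecules; one set of geometries, from B3LYP-D3(BJ)/def2-SVP, serves both kinds of energy, and the harmonic frequencies come from there too; the free energies are for 298.15 K, each molecule taken as an ideal gas at 1 atm; from two separated molecules a barrier in free energy also counts the free motion that is lost when the two move as one at the saddle point, which the electronic energy leaves out.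

In electronic energy the barrier is 12.4 kcal/mol for the hydrogen member and 6.6 kcal/mol for the chloro member, a gap of 5.8 kcal/mol with the chloro member as the lower.

In free energy one finds a barrier of 24.7 kcal/mol for the hydrogen member and of 20.9 kcal/mol for the chloro member; between the two lies a gap of 3.8 kcal/mol, the chloro member being the lower.

The hydrogen member's barrier moves by +12.3 kcal/mol from electronic energy to free energy, the chloro member's by +14.3 kcal/mol; the chloro member's barrier less the hydrogen member's makes a gap of -5.8 kcal/mol before the change and of -3.8 kcal/mol after, a move of 2.0 kcal/mol.

Taking the counted pairs of the class together, 38 pairs of 39 reactions, barriers move by 13.4 kcal/mol in the median, gaps by 0.6 kcal/mol, each taken without its sign; in eight of ten pairs the gap moves by 1.4 kcal/mol at most; where the gap is called in electronic energy, in 33 pairs, the order holds in free energy in 28, turns in none and is too close to call in 5; this pair is among those counted.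

Turning to a further pair of the class, carry the gap over from electronic energy to free energy unchanged and allow 1.4 kcal/mol, which covers eight cases of ten; the barriers themselves move at least twice as far: 13.4 kcal/mol in the median against 0.6 kcal/mol; none of these numbers says how accurate the harmonic treatment is.

This pair's gap moves by 2.0 kcal/mol, beyond the allowance of 1.4 kcal/mol; and the order stands: the lower barrier is the chloro member's in electronic energy and in free energy.

How often such an estimate holds was counted on some computed cases of the class; for further cases it may hold less often.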